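I start with what is drawn: `C/[CH:5]=[CH:9]/[CH:1]=[CH2:2].FC(F)[CH:8]=[O:6]>>C[C@H:5]1[CH:9]=[CH:1][CH2:2][O:6][C@@H:8]1C(F)F`. The diene is `[CH2:2]=[CH:1]/[CH:9]=[CH:5]/C` and the aldehyde is `[O:6]=[CH:8]C(F)F`. C5 carries the methyl group. C2 is a bare methylene end. C8 is the aldehyde carbon, and O6 is its oxygen. I pair the ends now: C5-C8 forms, and C2-O6 forms. That closes a ring of six atoms. C9-C1 rises to a double bond. C5-C9 drops to a single bond. C1-C2 drops to a single bond. C8-O6 drops to a single bond.

What differs between the two reactions? One group, the group on C8. The second reaction takes the same diene with `[O:6]=[CH:8]c1cccc(F)c1`. I name the two members by that group: difluoromethyl and 3-fluorophenyl. The group sits directly on C8, an atom that takes on a new bond. I keep that in mind.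

What would one expect from the structures? The forecaster reasoned that the diene would act as the donor. It reasoned that the barrier would hang on how electron-poor the carbonyl carbon would be. The forecaster thought the aryl ring would conjugate with the carbonyl and stabilise the aldehyde. It expected part of that stabilisation to be lost on the way to the transition state. The meta fluorine was thought to withdraw only mildly. The forecaster expected the difluoromethyl group to make the carbonyl carbon markedly more electrophilic. It reasoned that the more electron-poor aldehyde should have the smaller orbital gap to the diene. The forecaster concluded that the difluoromethyl member should have the lower barrier. It also guessed a figure for the difference.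

Now the energies. Here the level is ωB97M-V/def2-TZVP//B3LYP-D3(BJ)/def2-SVP in the gas phase, energies are told in electronic energy and a barrier is measured from the separated molecules, save where something else is named. The members are compared by their exo transition states, and the endo ones are left out. The blind forecast that the difluoromethyl member would have the lower barrier holds: the barrier in electronic energy above the separated molecules at ωB97M-V/def2-TZVP//B3LYP-D3(BJ)/def2-SVP in the gas phase for the 3-fluorophenyl member, 27.6 kcal/mol, is higher than that for the difluoromethyl member, 22.4 kcal/mol. On the size of the difference, the blind forecast of 3.0 kcal/mol for the gap by which the difluoromethyl member would lie below the other, both barriers taken in electronic energy above the separated molecules at ωB97M-V/def2-TZVP//B3LYP-D3(BJ)/def2-SVP in the gas phase, came out 2.2 kcal/mol too small. The barrier in electronic energy above the separated molecules at ωB97M-V/def2-TZVP//B3LYP-D3(BJ)/def2-SVP in the gas phase of the 3-fluorophenyl member lies 5.2 kcal/mol above that of the difluoromethyl member.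

Now I look at each transition state. The changed group sits on C8. The bond to ask about is C5-C8. C5-C8 at the transition state of the 3-fluorophenyl member, 2.17 Å, is longer than that bond at the transition state of the difluoromethyl member, 2.12 Å. I go on to C2-O6, the bond from the oxygen of the same aldehyde. C2-O6 at the transition state of the 3-fluorophenyl member, 1.89 Å, is shorter than that bond at the transition state of the difluoromethyl member, 2.03 Å.

Next I want progress along each bond. The bond orders are of Wiberg's kind, in the IAO basis, at B3LYP-D3(BJ)/def2-SVP. At the transition state of the 3-fluorophenyl member, C2-O6 and C5-C8 are about equally far along. Across the pair, the two members are about the same in the mean share of their change in bond order that the two forming bonds have made and the synchronicity, all at the transition state.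

Where does each step end? The reaction energy in electronic energy between the separate, relaxed molecules of the two sides at ωB97M-V/def2-TZVP//B3LYP-D3(BJ)/def2-SVP in the gas phase for the 3-fluorophenyl member, -23.5 kcal/mol, is higher than that for the difluoromethyl member, -31.8 kcal/mol.

I take one more look at the two barriers. The barrier in electronic energy above the separated molecules at B3LYP-D3(BJ)/def2-SVP in the gas phase for the difluoromethyl member, 14.4 kcal/mol, is lower than that for the 3-fluorophenyl member, 22.1 kcal/mol.

Does the C2-O6 distance go along with the barrier here?

In this pair the lower barrier in electronic energy above the separated molecules at ωB97M-V/def2-TZVP//B3LYP-D3(BJ)/def2-SVP in the gas phase goes with the longer C2-O6 distance at the transition state.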